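The groups around the reacting atoms can be read straight off the drawing of `C/[N+:8]([CH2-:1])=[CH:2]/C#N.C[N:6]=[CH2:4]>>C[N:8]1[CH2:1][N:6](C)[CH2:4][C@@H:2]1C#N`. In the molecule `C/[N+:8]([CH2-:1])=[CH:2]/C#N`, N8 is the middle atom of the three-atom unit C1, N8, C2: it carries a methyl group and the formal positive charge. C1 is a methylene end with the formal negative charge. C2 is a carbon with one hydrogen and a cyano group, drawn double to N8. In the molecule `C[N:6]=[CH2:4]`, N6 carries a methyl group and is drawn double to C4, a methylene end.

As drawn, from left to right, this step is a 1,3-dipolar cycloaddition of an azomethine ylide to an imine.

The right-hand side of the drawing, `C[N:6]1[CH2:4][C@H:2](C#N)[N:8](C)[CH2:1]1`, tells which bonds must change. That molecule holds a five-membered ring. Going round it, the atoms are N8, C1, N6, C4 and C2. C2 is now bonded to C4 and C1 is now bonded to N6, so C2-C4 and C1-N6 are the two new bonds. C4-N6 drops to a single bond, and so does C2-N8. The cyano group stays on C2, and both nitrogens keep their methyl groups. The transition state of this path has the exo shape.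

What remains open is what happens on the path between these two sides. For its energies, unless something else is named, an energy here is an electronic energy at B3LYP-D3(BJ)/def2-SVP in the gas phase and a barrier is counted from the complex of the two partners. For its bonds, the bond orders are of Wiberg's kind, in the IAO basis and the charges are IAO charges.

At the reactant side of the stretch in which C2-C4 and C1-N6 change, how far apart do these atoms stand? The point at 1% of the stretch of the path in which the bonds change has an electronic energy at B3LYP-D3(BJ)/def2-SVP in the gas phase of 2.3 kcal/mol above the complex of the two partners, with 2.82 Å for C2-C4 (bond order 0.06), 2.75 Å for C1-N6 (0.05).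

Where does the transition state lie? 45% of the stretch of the path in which the bonds change lies before the transition state. At the transition state the two forming bonds stand, on average, at 32% of their change in bond order; under 40% counts as early and over 60% as late, so it is early; the per cent of the stretch measures something else, the place on the way. As for C2-C4 and C1-N6, along the path the bonds change in one stage.

How high is the barrier? The calculation finds a barrier that comes to 8.6 kcal/mol in electronic energy above the complex of the two partners at B3LYP-D3(BJ)/def2-SVP in the gas phase. Beside it stands a barrier that comes to 9.1 kcal/mol in electronic energy above the complex of the two partners at ωB97M-V/def2-TZVP//B3LYP-D3(BJ)/def2-SVP in the gas phase.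

Further along the path, what lengths and bond orders do C2-C4 and C1-N6 have? The point at 97% of the stretch of the path in which the bonds change has an electronic energy at B3LYP-D3(BJ)/def2-SVP in the gas phase of 32.0 kcal/mol below the complex of the two partners, with 1.65 Å for C2-C4 (bond order 0.92), 1.54 Å for C1-N6 (0.94). The point at 97% of that stretch is not the path's end: its energy stands 8.2 kcal/mol above the minimum at the product end of the path. For the whole step the calculation has a reaction energy that comes to -40.2 kcal/mol in electronic energy between the minima at the two ends of the path at B3LYP-D3(BJ)/def2-SVP in the gas phase.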